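`CS[CH:7]=[C:4]=O.Fc1cc(F)cc([CH:6]=[O:1])c1>>CS[C@H:7]1[C:4](=O)[O:1][C@@H:6]1c1cc(F)cc(F)c1`

`O=[C:4]=[CH:7]F.Fc1cc(F)cc([CH:6]=[O:1])c1>>O=[C:4]1[C@@H:7](F)[C@H:6](c2cc(F)cc(F)c2)[O:1]1`

Each of the two reactions drawn here, read from left to right, is a [2+2] cycloaddition of a ketene with a carbonyl compound to a beta-lactone.

One thing changes between the two structures: the group on C7 of the ketene, which is a methylthio group in the methylthio member and a fluorine atom in the fluoro member. In each ketene, C7 carries that group and one hydrogen and is double-bonded to C4, and C4 is double-bonded to its own oxygen. The other molecule is an aromatic aldehyde, identical in both members. Its aldehyde carbon C6 carries one hydrogen and is double-bonded to O1, and its benzene ring has a fluorine at both positions meta to the aldehyde group.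

In both members, two bonds form: C7-C6 and C4-O1. No bond breaks. C7-C4 drops to a single bond, and C6-O1 drops to a single bond. The changed group sits directly on C7, a reacting atom and one end of the new C7-C6 bond. The oxygen on C4 stays double-bonded as a carbonyl oxygen.

Each product is a four-membered ring of three carbons and one oxygen. The ring runs through O1, C4, C7 and C6. In it, C4 is the lactone carbonyl carbon, C7 carries the methylthio group or the fluorine atom along with its hydrogen, and C6 carries the difluorophenyl ring along with its hydrogen. Both products are drawn as single stereoisomers, with a defined configuration at C6 and at C7.

At 1.0 kcal/mol or less a gap counts as too close to call; one set of geometries, from the gas phase, serves both media; the barriers are told in electronic energy, all of them at B3LYP-D3(BJ)/def2-SVP; the two barriers have one kind of zero: the separated molecules.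

The methylthio member comes to a barrier of 12.6 kcal/mol in the gas phase, the fluoro member to one of 5.9 kcal/mol; between the two lies a gap of 6.7 kcal/mol, the fluoro member being the lower.

For the methylthio member the barrier in a conductor-like polarizable continuum model of toluene is 12.2 kcal/mol, for the fluoro member it is 5.6 kcal/mol: the two lie 6.6 kcal/mol apart, and the fluoro member has the lower barrier.

Between the gas phase and the conductor-like model of toluene the two barriers move by -0.4 kcal/mol (the methylthio member) and -0.3 kcal/mol (the fluoro member); taken as the fluoro member's barrier less the methylthio member's, the gap is -6.7 kcal/mol in the gas phase and -6.6 kcal/mol in the conductor-like model of toluene, a move of 0.1 kcal/mol.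

Over 458 counted pairs, made of 356 reactions of this class, by size, the median move is 0.5 kcal/mol for a barrier and 0.3 kcal/mol for a gap, and eight gaps of ten move by 0.7 kcal/mol or less; the order that is called in the gas phase, in 335 pairs, stands in the conductor-like model of toluene in 318, is turned round in none and is too close to call in 17; the count holds this pair too.

As for a further pair of this class, the gap in the conductor-like model of toluene is usually found within 0.7 kcal/mol of the gap in the gas phase; against a gap's 0.3 kcal/mol, a barrier's own median move is 0.5 kcal/mol: more, but not twice as much; how true the continuum model is lies outside these numbers.

This pair's own move of the gap, 0.1 kcal/mol, lies within the 0.7 kcal/mol of eight in ten; and the order stands: the lower barrier is the fluoro member's in the gas phase and in the conductor-like model of toluene.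

How often such an estimate holds was counted on some computed cases of the class; for further cases it may hold less often.

With the geometries unchanged, a better level, ωB97M-V/def2-TZVP, gives gas-phase barriers of 20.8 kcal/mol for the methylthio member and 11.3 kcal/mol for the fluoro member.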